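Here is today's step, with labels on the reacting atoms: `CO[C@:2]12[CH:4]=[CH:1][C@H:3]([C:8](=O)[O:6]1)[C:7](C)=[C:10]2OC>>CO[c:2]1[cH:4][cH:1][cH:3][c:7](C)[c:10]1OC.O=[C:8]=[O:6]`. What struck the forecaster on seeing these structures? The forecaster thought that the lactone bridge would leave as carbon dioxide and that the six-membered ring left behind would become a benzene ring.

The step drawn here, read from left to right, is a retro-Diels-Alder loss of carbon dioxide from the bicyclic adduct of a 2-pyrone and an alkyne.

Read the drawing with me before going on. C2 carries a methoxy group and is bonded to O6. C3 carries a hydrogen and is bonded to C8. C8 carries the carbonyl oxygen and is joined to O6, so the bridge between C2 and C3 runs through those two atoms. On the other side of the ring, C7 carries a methyl group and C10 a methoxy group. Two bonds must break: C2-O6 and C3-C8.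

What would that cost? The forecaster expected a very large driving force from the new ring and from the release of a small, stable gas. It reasoned that the ring would still have to distort. Both bonds should stretch a good deal before the new ring system could take over, and that stretching should set the height of the barrier.

Would the two bonds stretch alike? The forecaster argued that they should differ. The methoxy group on C2 should ease positive character there as O6 leaves, and O6 should carry negative character into the departing fragment. The forecaster concluded that the carbon-oxygen bond should stretch the further of the two. C3-C8 should stretch less, in a more homolytic way, from a carbon bearing a hydrogen. The forecaster judged that the stretching on both bonds would make the transition state central.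

Now turn to the calculation. Unless something else is named, an energy here is a free energy (harmonic, 1 M) at B3LYP-D3(BJ)/def2-TZVP on geometries from B3LYP-D3(BJ)/def2-SVP in the gas phase, and a barrier is counted from the reactant at its lowest located minimum.

How high is the climb? The calculation gives a barrier of 5.1 kcal/mol in free energy (harmonic, 1 M) above the reactant at its lowest located minimum at B3LYP-D3(BJ)/def2-TZVP//B3LYP-D3(BJ)/def2-SVP in the gas phase. The blind forecast of 27.0 kcal/mol for the barrier in free energy (harmonic, 1 M) above the reactant at its lowest located minimum at B3LYP-D3(BJ)/def2-TZVP//B3LYP-D3(BJ)/def2-SVP in the gas phase lies 21.9 kcal/mol over the calculated value.

Next, take the bond to the bridge oxygen. The optimised structures have C2-O6 at 1.49 Å at the reactant end of the path and then C2-O6 at 1.92 Å at the transition state. The forecast of 2.15 Å for C2-O6 is 0.23 Å longer than the calculated value.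

What about the bond to the bridge carbon? Here the path goes from C3-C8 at 1.55 Å at the reactant end of the path to C3-C8 at 1.65 Å at the transition state. The forecast of 2.05 Å for C3-C8 is 0.40 Å longer than the calculated value.

What does the whole path look like, then? The path runs in one stage. To see how far each bond has come, you need one more convention: by bond order is meant the Wiberg bond order in the IAO basis, by charge the IAO charge, at B3LYP-D3(BJ)/def2-SVP. The saddle point shows a C2-O6 bond order of 0.42 at the transition state and a C3-C8 bond order of 0.76. Inside the bridge you find an O6-C8 bond order of 1.33. Around the ring you find a C1-C4 bond order of 1.78 and a C7-C10 bond order of 1.66.

How do those two breaking bonds stand as progress? C2-O6 has made 49% of its change in bond order, and C3-C8 has made 17% of its change in bond order. On average the two breaking bonds stand at 33% of their change in bond order. The blind forecast that the transition state would be central does not hold: the saddle point is early.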